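`c1ccc([N-:7][N+:8]#[CH:2])cc1.C1CC1[C:5]#[CH:3]>>c1ccc(-[n:7]2[n:8][cH:2][cH:3][c:5]2C2CC2)cc1`

`c1ccc([N-:7][N+:8]#[CH:2])cc1.C[C:5]#[CH:3]>>C[c:5]1[n:7](-c2ccccc2)[n:8][cH:2][cH:3]1`

Taken from left to right as drawn, each of the two reactions is a 1,3-dipolar cycloaddition of a nitrile imine to an alkyne.

One swap separates the two: the cyclopropyl member has a three-membered carbon ring on C5, the methyl member a methyl group on C5. Left-hand side, both members: the nitrile imine, with a phenyl ring on N7, N7 bonded to N8, and N8 triple-bonded to C2, which carries a hydrogen; N7 is drawn with a negative formal charge, N8 with a positive one. Its partner is a terminal alkyne, C3 triple-bonded to C5, hydrogen on C3. Right-hand side, both members: one molecule, a five-membered ring of N7, N8, C2, C3 and C5, with the phenyl ring on N7. Two bonds are new there: C2-C3 and N7-C5. Gone from the drawing are the two triple bonds, C2-N8 and C3-C5; those atom pairs stay joined as ring bonds. The formal charges on N7 and N8 are gone too. Where the changed group sits: directly on C5, on both sides. On the left C5 is the inner alkyne carbon; on the right it is the ring carbon bonded to N7.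

The structures of reactants and products were optimised once, at B3LYP-D3(BJ)/def2-SVP, and their harmonic frequencies come from that level too; lower means further towards the negative; at 1.0 kcal/mol or less apart, two reaction energies are too close to call; only the kind of energy changes; level and medium stay B3LYP-D3(BJ)/def2-SVP and the gas phase; either member's reaction energy is a difference between the separate, relaxed molecules of the two sides: right-hand side less left-hand side; zero-point correction means adding, for each molecule, the energy that its harmonic vibrations keep at absolute zero.

Taken in electronic energy, the reaction energy is -107.1 kcal/mol in the cyclopropyl member's case and -106.1 kcal/mol in the methyl member's; with a difference of 1.0 kcal/mol no lower member is named.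

The cyclopropyl member's reaction energy in the zero-point-corrected energy amounts to -100.7 kcal/mol, the methyl member's to -99.4 kcal/mol; the difference comes to 1.3 kcal/mol, and the lower value belongs to the cyclopropyl member.

The difference, the methyl member's reaction energy less the cyclopropyl member's, is itself a reaction energy: that of a formal exchange, the methyl member's reaction run forwards and the cyclopropyl member's run backwards.

As the kind of energy changes, the cyclopropyl member's reaction energy shifts by +6.4 kcal/mol, the methyl member's by +6.7 kcal/mol; with its sign, the difference is +1.0 kcal/mol before and +1.3 kcal/mol after the change, 0.3 kcal/mol apart.

From 199 reactions of this class 190 pairs were formed and counted: this change of the kind of energy shifts a reaction energy by 5.9 kcal/mol and the difference within a pair by 0.1 kcal/mol, median sizes; in eight pairs out of ten the difference changes by at most 0.4 kcal/mol; for the 136 pairs that can be ranked in electronic energy, the ranking in the zero-point-corrected energy is the same in 135, reversed in none and too close to call in 1; this pair is one of the pairs counted for the class.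

For a pair of the class that was not counted, estimate the difference in the zero-point-corrected energy by the one in electronic energy; eight times out of ten the two lie within 0.4 kcal/mol; of the 136 ranked pairs the ranking survives in 135; single reaction energies are shifted at least twice as much, 5.9 kcal/mol against 0.1 kcal/mol in the median; the 0.4 kcal/mol reflects how the differences scatter, not how accurate the harmonic treatment is.

This pair: a change of 0.3 kcal/mol in the difference, within the 0.4 kcal/mol that covers eight pairs in ten; and a ranking is possible in the zero-point-corrected energy (the cyclopropyl member lower) but not in electronic energy.

How often such an estimate holds was counted on some computed cases of the class; for further cases it may hold less often.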